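A: Start from the drawings. The hydroxy member is `O[C@@H:5]([C:1]#[N:3])[CH2:7][CH3:2]`, the methyl member is `C[C@@H:5]([C:1]#[N:3])[CH2:7][CH3:2]`. C5 carries the cyano group, the ethyl chain through C7, and the group that varies.
B: And C5 is itself a reacting atom?
A: Yes. C7-C5 breaks, C2-H2 breaks, and N3-H2 forms, around a ring of six atoms. Ethylene leaves, and the rest is `[NH:3]=[C:1]=[CH:5]O` or `C[CH:5]=[C:1]=[NH:3]`. The varied group sits directly on an atom that gives up a bond.
B: What would one expect from that alone?
A: The forecaster reasoned that the oxygen lone pair would conjugate with the double bond growing between C5 and C1. It reasoned that the inductive pull of the hydroxy group would also take up the electron density arriving at C5. The methyl group was expected to offer only weak donation. The forecaster thought that a weak contact between the hydroxy hydrogen and N3 in the reactant could eat into the advantage, but it judged the effects at the transition state to be the stronger ones. It expected the hydroxy compound to cross with a small margin in its favour.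
B: Then the energies. On what footing?
A: For everything that comes now, barriers are counted from the minimum at the reactant end of the path; unless something else is named they are given in electronic energy, in the gas phase, at ωB97M-V/def2-TZVP//B3LYP-D3(BJ)/def2-SVP. At this level of theory, the barrier of the hydroxy member lies 1.2 kcal/mol above that of the methyl member.
B: And the guess on the order?
A: On that point, the forecast that the hydroxy member would have the lower barrier does not hold: the barrier for the methyl member, 72.6 kcal/mol, is lower than that for the hydroxy member, 73.8 kcal/mol. On the size, the forecast of 2.0 kcal/mol for the gap by which the hydroxy member would lie below the other came out 3.2 kcal/mol too large.
B: Look at the saddle points. The group stands on C5. C7-C5 is my opening question.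
A: A word on the measure: the bond orders are of Wiberg's kind, in the IAO basis, at B3LYP-D3(BJ)/def2-SVP. For the hydroxy member the calculation gives that C7-C5 stands at 68% of its change in bond order at the transition state of the hydroxy member, and at the transition state of the hydroxy member, C7-C5 and C2-H2 are about equally far along.
B: The methyl member?
A: There the model has it that C7-C5 stands at 66% of its change in bond order at the transition state of the methyl member, and at the transition state of the methyl member, C7-C5 and C2-H2 are about equally far along.
B: Side by side, what does the model say?
A: At this level, the two members are about the same in the N3-H2 distance, the C7-C5 distance, the share of its change in bond order that N3-H2 has made, the share of its change in bond order that C2-H2 has made and the share of its change in bond order that C7-C5 has made, all at the transition state. As for the position on the path, the transition state is late in both members.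
B: The hydrogen leaving C2?
A: The calculation gives C2-H2 measuring 1.51 Å at the transition state of the hydroxy member, against C2-H2 measuring 1.48 Å at the transition state of the methyl member.
B: Where does each step end?
A: According to the calculation, the reaction energy in electronic energy between the minima at the two ends of the path at ωB97M-V/def2-TZVP//B3LYP-D3(BJ)/def2-SVP in the gas phase for the hydroxy member, 55.6 kcal/mol, is higher than that for the methyl member, 50.9 kcal/mol.
B: Does the reaction energy go along with the barrier here?
A: In this pair the lower barrier at ωB97M-V/def2-TZVP goes with the lower reaction energy between the minima at the two ends of the path.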